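`C[c:5]1[n:7][n:8][cH:9][n:3][n:4]1.CS[C:6]#[C:11]C`

Start with what sits on the atoms that matter. The drawn ring has six members, four of them nitrogen. Its two carbons are C5, which carries a methyl group, and C9, which carries only hydrogen. C5 has N4 and N7 as neighbours, and C9 has N3 and N8. The other molecule is an alkyne: C6 bears the methylthio group and C11 bears a methyl group.

As drawn: `C[c:5]1[n:7][n:8][cH:9][n:3][n:4]1.CS[C:6]#[C:11]C>>CS[C:6]1=[C:11](C)[C@:5]2(C)[N:7]=[N:8][C@H:9]1[N:3]=[N:4]2`. As drawn, from left to right, this step is a Diels-Alder reaction of an azine with an alkyne. The new bonds C5-C11 and C9-C6 close the bicycle. In the product N4-N3 and N7-N8 are drawn as double bonds, and C11-C6 is a double bond too.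

Now the view from the structures alone. The forecaster pictured the ring as a strongly electron-poor diene across C5 and C9. It reasoned that the sulfur lone pair would donate into the triple bond and narrow the orbital gap. The forecaster expected the two methyl groups to add a small penalty to the barrier, but it judged the sulfur donor to be the stronger influence. The forecaster reasoned that the ring would give up its special stabilisation and that two pi bonds would be traded for two sigma bonds. It concluded that the step should run clearly downhill but not dramatically so.

A note to myself on conventions: energies are given in electronic energy at ωB97M-V/def2-TZVP//B3LYP-D3(BJ)/def2-SVP in the gas phase and a barrier is counted from the separated molecules, unless something else is named. How high is the climb? The calculation finds a barrier that comes to 19.9 kcal/mol in electronic energy above the separated molecules at ωB97M-V/def2-TZVP//B3LYP-D3(BJ)/def2-SVP in the gas phase. The blind forecast of 22.0 kcal/mol for the barrier in electronic energy above the separated molecules at ωB97M-V/def2-TZVP//B3LYP-D3(BJ)/def2-SVP in the gas phase lies 2.1 kcal/mol over the calculated value.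

Next, the starting point of the count. The complex is a starting point of its own, and from there the saddle point stands at a barrier that comes to 26.7 kcal/mol in electronic energy above the complex of the two partners at ωB97M-V/def2-TZVP//B3LYP-D3(BJ)/def2-SVP in the gas phase. Counted from the complex of the two partners the barrier in electronic energy at B3LYP-D3(BJ)/def2-SVP in the gas phase is 10.3 kcal/mol higher than counted from the separated molecules. Keep basis-set superposition in mind: with a double-zeta basis, partners that sit close use each other's basis functions, so the complex and the saddle point both come out a few kcal/mol too low relative to the separated molecules.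

Now hold the structures still and swap the method. One set of structures, the saddle point and the minima on both sides as optimised at B3LYP-D3(BJ)/def2-SVP, gives a barrier in electronic energy above the separated molecules in the gas phase of 15.0 kcal/mol at B3LYP-D3(BJ)/def2-SVP, 13.0 kcal/mol at PBE0-D3(BJ)/def2-SVP, 22.9 kcal/mol at ωB97X-D/def2-TZVP and 19.9 kcal/mol at ωB97M-V/def2-TZVP. Two of those gaps are worth keeping as shifts. From B3LYP-D3(BJ)/def2-SVP to PBE0-D3(BJ)/def2-SVP//B3LYP-D3(BJ)/def2-SVP the barrier, counted from the separated molecules, falls by 2.0 kcal/mol; both barriers are in electronic energy in the gas phase. From B3LYP-D3(BJ)/def2-SVP to ωB97X-D/def2-TZVP//B3LYP-D3(BJ)/def2-SVP the barrier, counted from the separated molecules, rises by 7.9 kcal/mol; both barriers are in electronic energy in the gas phase.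

Solvent comes last, with two continuum models for each of two solvents. For the first solvent, the barrier, counted from the separated molecules, moves by 0.8 kcal/mol on the way from the gas phase into a conductor-like polarizable continuum model of acetonitrile, at B3LYP-D3(BJ)/def2-SVP, in electronic energy: the two values count as about the same. With its second model, the barrier, counted from the separated molecules, rises by 3.1 kcal/mol on the way from the gas phase into the SMD (solvation model based on density) continuum model of acetonitrile, at B3LYP-D3(BJ)/def2-SVP, in electronic energy. For the second solvent, the barrier, counted from the separated molecules, moves by 0.5 kcal/mol on the way from the gas phase into a conductor-like polarizable continuum model of toluene, at B3LYP-D3(BJ)/def2-SVP, in electronic energy: the two values count as about the same. With its second model, the barrier, counted from the separated molecules, rises by 3.6 kcal/mol on the way from the gas phase into the SMD (solvation model based on density) continuum model of toluene, at B3LYP-D3(BJ)/def2-SVP, in electronic energy.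

That leaves where the step leads. The step has a -32.1 kcal/mol reaction energy in electronic energy between the minima at the two ends of the path at ωB97M-V/def2-TZVP//B3LYP-D3(BJ)/def2-SVP in the gas phase. The same ends show a -28.8 kcal/mol reaction energy in electronic energy between the minima at the two ends of the path at B3LYP-D3(BJ)/def2-SVP in the gas phase. The two sides show a -38.8 kcal/mol reaction energy in electronic energy between the separate, relaxed molecules of the two sides at ωB97M-V/def2-TZVP//B3LYP-D3(BJ)/def2-SVP in the gas phase. The blind forecast of -21.0 kcal/mol for the reaction energy in electronic energy between the separate, relaxed molecules of the two sides at ωB97M-V/def2-TZVP//B3LYP-D3(BJ)/def2-SVP in the gas phase lies 17.8 kcal/mol over the calculated value.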